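Begin with the bonds that change, in this step between a bridged bicyclic ketone and an iridium complex: `C[C@@H]1C[C:6](=[O:3])[C@@H]2O[C@H]1OC2(C)C.[IrH+:5]1<-2<-3<-4<-5(<-[NH2:1]CC[N:7]1S(=O)(C)=O)<-[c]1([c-]5(C)[c]4(C)[c]3(C)[c]12C)C>>C[C@@H]1C[C@@H:6]([OH:3])[C@@H]2O[C@H]1OC2(C)C.[Ir+:5]<-1<-2<-3<-45([NH:1]CC[N:7]5S(C)(=O)=O)<-[c]5([c-]1(C)[c]4([c]2(C)[c]53C)C)C`. As drawn, C6-H5 and O3-H1 form while Ir5-H5 and N1-H1 break. The step is the reduction of a carbonyl group by an iridium hydride and the amine bound beside it. The whole is neutral, as the charges drawn on the metal and on its ring cancel. OrbMol v2 (a neural network potential) gave both geometries and energies. Arrows mark ligand atoms that lend electrons to the metal, and neighbouring carbons with arrows are held side-on as one unit.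

Now to what sits on the metal. In the starting complex Ir5 carries pentamethylcyclopentadienyl and a mesylated ethylenediamine. Both nitrogens are bonded to Ir5, and the sulfonyl group is on N7. N1 carries H1 and a second hydrogen, and that second one stays in place through the step. On the ketone, C6 is bonded to a ring methylene and to a ring methine that carries an oxygen. Further round, one ring carbon holds a methyl group and another holds two oxygens as an acetal, and a carbon with two methyl groups completes the bridge. At the start and at the end the two molecules lie together as one complex.

The drawing leaves a few things open. How far has the hydride travelled at the top, and has the proton left N1 by then? How straight are the two hydrogen paths there? Do both nitrogens stay on the metal? And where does the finish lie against the start?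

Take the hydrogens first. Ir5-H5 is 1.59 Å at the outset and 1.91 Å at the top, and at the top C6-H5 is 1.24 Å, at the finish 1.10 Å. At the outset N1-H1 is 1.02 Å, at the top 1.14 Å, and at the finish O3-H1 stands at 0.98 Å. The saddle-point length of O3-H1 is left out, as the method fixes it less well. The hydride still bridges metal and carbon at the transition state, nearer to carbon, while the proton is on the move. At the top the angle Ir5-H5-C6 comes to 152°, and the angle N1-H1-O3 measures 166° at the top.

Then the heavy atoms. O3-C6 goes from 1.22 Å through 1.32 Å at the top to 1.41 Å. Ir5-N1 passes from 2.15 Å at the outset to 2.09 Å at the top and to 1.99 Å at the finish, and Ir5-N7 moves from 2.15 Å through 2.09 Å at the top to 2.01 Å.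

That leaves the energies. OrbMol v2 imitates ωB97M-V/def2-TZVPD; a small network taught at this level on similar steps corrected the electronic energies. Zero-point energy is left out of the electronic energies, and a hydrogen moves in this step. Gas-phase electronic energy is meant, measured from the starting minimum. From there the path crosses a saddle point 14.3 kcal/mol above the start. The start is one located arrangement of the partners, in one conformer, which need not be the lowest. End minus start comes to 0.6 kcal/mol, and the two count as level.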